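How high is the barrier of this step, and which of the numbers I keep seeing is the barrier?

Start with the drawing, `C[c:8]1o[c:4](C)[cH:7][cH:2]1.C1COC([CH:9]=[O:1])O1>>C[C@@:8]12O[C@@:4](C)([CH:7]=[CH:2]1)[O:1][C@H:9]2C1OCCO1`: a methyl group sits on C8 and another on C4, the two ring carbons bonded to the ring oxygen, and their neighbours C2 and C7 each carry a hydrogen. On the aldehyde, C9 carries a hydrogen and the dioxolane ring, and O1 is double-bonded to C9. Reading across the arrow, two bonds form, C8-C9 and C4-O1. In the furan ring C2-C7 rises to a double bond, while C8-C2 and C7-C4 drop to single bonds, and C9-O1 drops to a single bond.

The step drawn here, read from left to right, is a hetero-Diels-Alder reaction of a diene with a heterodienophile.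

What would one expect from the structures? The forecaster reasoned that the furan ring would be a reluctant diene that would have to surrender its ring stabilization. It thought the two methyl groups would give only weak help. It judged the aldehyde an ordinary and fairly unreactive partner. The forecaster expected these features to push the barrier high. For the reaction energy the forecaster reasoned that the lost ring stabilization and a weak new carbon-oxygen single bond would leave the adduct slightly uphill of the separated molecules.

Now to the calculation, where one convention applies: unless something else is named, barriers are counted from the separated molecules and given in electronic energy, in the gas phase, at ωB97M-V/def2-TZVP//B3LYP-D3(BJ)/def2-SVP. The transition state is endo, and its reacting atoms form a ring of six atoms. The calculation gives this step a 14.8 kcal/mol barrier at ωB97M-V/def2-TZVP//B3LYP-D3(BJ)/def2-SVP in the gas phase, in electronic energy, above the separated molecules. The blind forecast of 32.0 kcal/mol for the barrier in electronic energy above the separated molecules at ωB97M-V/def2-TZVP//B3LYP-D3(BJ)/def2-SVP in the gas phase was 17.2 kcal/mol too high.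

That is one number of several, so take the kinds of energy in turn. With zero-point energy included, the step has a 16.6 kcal/mol barrier at ωB97M-V/def2-TZVP//B3LYP-D3(BJ)/def2-SVP in the gas phase, in electronic energy with zero-point energy, above the separated molecules. Enthalpy brings a 15.6 kcal/mol barrier at ωB97M-V/def2-TZVP//B3LYP-D3(BJ)/def2-SVP in the gas phase, in enthalpy, above the separated molecules.

The free energy of activation is the free-energy difference between the saddle point and the starting state, the quantity that enters the rate constant. The harmonic treatment gives a 30.4 kcal/mol barrier at ωB97M-V/def2-TZVP//B3LYP-D3(BJ)/def2-SVP in the gas phase, in free energy (harmonic, 1 atm), above the separated molecules. Treating the low modes after Grimme gives a 30.7 kcal/mol barrier at ωB97M-V/def2-TZVP//B3LYP-D3(BJ)/def2-SVP in the gas phase, in free energy (low modes after Grimme, 1 atm), above the separated molecules. Changing the standard state, the harmonic treatment comes to a 28.5 kcal/mol barrier at ωB97M-V/def2-TZVP//B3LYP-D3(BJ)/def2-SVP in the gas phase, in free energy (harmonic, 1 M), above the separated molecules. The same change with the Grimme treatment comes to a 28.8 kcal/mol barrier at ωB97M-V/def2-TZVP//B3LYP-D3(BJ)/def2-SVP in the gas phase, in free energy (low modes after Grimme, 1 M), above the separated molecules.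

Where does the count begin? A second starting point gives the step a 20.2 kcal/mol barrier at ωB97M-V/def2-TZVP//B3LYP-D3(BJ)/def2-SVP in the gas phase, in electronic energy, above the complex of the two partners. The free-energy count from the same complex gives a 23.2 kcal/mol barrier at ωB97M-V/def2-TZVP//B3LYP-D3(BJ)/def2-SVP in the gas phase, in free energy (low modes after Grimme, 1 M), above the complex of the two partners.

On where the step leads, the blind forecast of 3.0 kcal/mol for the reaction energy in electronic energy between the separate, relaxed molecules of the two sides at ωB97M-V/def2-TZVP//B3LYP-D3(BJ)/def2-SVP in the gas phase was 9.2 kcal/mol too high. The step has a -6.2 kcal/mol reaction energy at ωB97M-V/def2-TZVP//B3LYP-D3(BJ)/def2-SVP in the gas phase, in electronic energy, between the separate, relaxed molecules of the two sides. The path shows a -0.1 kcal/mol reaction energy at ωB97M-V/def2-TZVP//B3LYP-D3(BJ)/def2-SVP in the gas phase, in electronic energy, between the minima at the two ends of the path. The geometry level gives a 6.1 kcal/mol reaction energy at B3LYP-D3(BJ)/def2-SVP in the gas phase, in electronic energy, between the minima at the two ends of the path.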